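Which bonds have to be made and broken in `C1CO[B:7]([CH2:9][CH:2]=[CH2:4])O1.[CH2:8]=[O:3]>>C1CO[B:7]([O:3][CH2:8][CH2:4][CH:2]=[CH2:9])O1`, and what does the calculation give for the barrier of this step?

As drawn, from left to right, this step is an allylboration of an aldehyde.

Two bonds have to be made, C4-C8 and B7-O3, and one has to be broken, C9-B7. Three further bonds change their drawn order: C2-C9 rises to a double bond, C4-C2 drops to a single bond, and O3-C8 drops to a single bond.

The boron partner, `[CH2:4]=[CH:2][CH2:9][B:7]1OCCO1`, has B7 in a ring of five atoms, with two oxygens bound to it and a bridge of two methylene groups joining these oxygens. The third substituent on B7 is the allyl group: C9 is the methylene carbon bound to boron, C2 is the inner alkene carbon with one hydrogen, and C4 is the methylene end of the alkene. The other reactant, `[CH2:8]=[O:3]`, is formaldehyde: C8 bears two hydrogens and is double-bonded to O3. The two oxygens of the boron ring and their bridge are drawn alike on both sides of the reaction.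

At the saddle point the reacting atoms form a ring of six atoms, a chair, running B7, C9, C2, C4, C8, O3 and back to B7.

In the product, `[CH2:9]=[CH:2][CH2:4][CH2:8][O:3][B:7]1OCCO1`, B7 bears O3 where it bore C9, C8 has C4 as a new neighbour, and the alkene lies at the end of a chain of four carbons, between C2 and C9.

The geometries come from B3LYP-D3(BJ)/def2-SVP; the barriers, electronic energies in the gas phase, count from the complex of the two partners.

The two molecules first bind to a complex that lies 7.4 kcal/mol below them at M06-2X/def2-TZVP; from the separated molecules the saddle point stands at 0.1 kcal/mol: the barriers here count from the complex, where the climb starts.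

7.5 kcal/mol at M06-2X/def2-TZVP, 8.2 kcal/mol at ωB97M-V/def2-TZVP: this step's barrier moves by +0.7 kcal/mol between the two.

That move has a median of +1.8 kcal/mol in its class (112 steps computed alike) and runs from +0.8 kcal/mol to +2.5 kcal/mol in eight of ten: this step lies under the lower end of that span.

For a next step of this class computed alike: add the class's median to the barrier at M06-2X/def2-TZVP and allow for 1.0 kcal/mol: in eight of ten or more of these steps the sum lay that near the barrier at ωB97M-V/def2-TZVP.

For this step the sum is 9.3 kcal/mol and the barrier at ωB97M-V/def2-TZVP 8.2 kcal/mol: 1.1 kcal/mol apart, outside the allowance; without the median added the miss is 0.7 kcal/mol; this step is one of the 112 steps counted.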